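In the reactant `[H]/[N:2]=[C:9](/[CH:4]=[N:8]/O)[NH:6]C`, the carbon C9 carries three groups: the imine nitrogen N2 with its one hydrogen, the methylamino nitrogen N6 with its methyl group and one hydrogen, and C4, the carbon of an oxime whose nitrogen N8 bears a hydroxy group. The step as drawn is `[H]/[N:2]=[C:9](/[CH:4]=[N:8]/O)[NH:6]C>>C[NH:6][N:8](O)[CH:4]=[C:9]=[NH:2]`. What changes in this step is this: a nitrogen-nitrogen bond forms, a carbon-nitrogen bond breaks, a carbon-carbon single bond becomes a double bond and a carbon-nitrogen double bond becomes a single bond; the class of this step holds steps that start from one molecule, taken from a public data set and computed anew, that share one pattern of such changes with it. Membership goes by the changing bonds and by which of them share an atom, not by what else the molecule bears; the largest member has 9 non-hydrogen atoms. The new nitrogen-nitrogen bond is N6-N8, which joins the methylamino nitrogen to the oxime nitrogen. The carbon-nitrogen bond that breaks is N6-C9, the only link between the methylamino group and C9 in the reactant. C9-C4 rises to a double bond, and C4-N8 drops to a single bond. At the saddle point, four of the five labelled atoms, N6, N8, C4 and C9, form a ring, and N2 lies outside it. In the product `C[NH:6][N:8](O)[CH:4]=[C:9]=[NH:2]`, N8 bears the hydroxy group, N6 and C4, while C9 has just two neighbours, C4 and N2, with a double bond to each: a ketenimine unit, with its hydrogen on N2. Measured from the minimum at the reactant end of the path, the two barriers share one level, B3LYP-D3(BJ)/def2-SVP in the gas phase, which also gave geometries and harmonic frequencies; in this class one molecule passes through the saddle point. The zero-point energy is the vibrational energy left at absolute zero; the saddle point's share less the starting point's is added to the electronic barrier. This step has an electronic barrier of 86.5 kcal/mol; with zero-point energy it stands at 84.6 kcal/mol: a correction of -1.9 kcal/mol. 56 of this class's steps give a median correction of -2.1 kcal/mol; their middle four fifths span -2.8 kcal/mol to -1.5 kcal/mol; the step told here lies inside that range. A margin of 0.7 kcal/mol around the electronic barrier less 2.1 kcal/mol took in at least four in five of these steps: keep it for a further step. What the median correction gives here, 84.4 kcal/mol, misses the computed 84.6 kcal/mol by 0.2 kcal/mol: inside the margin.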